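`C[S@:6](=[O:8])[C:4](C)(Cc1c(F)c(F)c(F)c(F)c1F)[CH3:3]>>C[S:6][OH:8].C[C:4](Cc1c(F)c(F)c(F)c(F)c1F)=[CH2:3]`

`COC(C[C:4](C)([CH3:3])[S@@:6](C)=[O:8])OC>>COC(C[C:4](C)=[CH2:3])OC.C[S:6][OH:8]`

The two reactions shown share their class: either one, taken from left to right as drawn, is a sulfoxide syn elimination.

The pentafluorophenyl member and the dimethoxymethyl member share one reacting core. On the left-hand side of each stands a single molecule, a sulfoxide in which S6 carries a methyl group and O8 and is bonded to C4. The four bonds of C4 go to S6, to the methyl carbon C3, which bears H3, to a second methyl group and to a methylene carbon. On the right-hand side of each stand two molecules. One is methanesulfenic acid, which holds S6, O8 and H3, with the former H3 on O8. The other is an alkene that holds C3 and C4. In both members, H3-O8 is the one bond that the right-hand side has and the left-hand side has not. H3-C3 and C4-S6 are gone, C3-C4 rises to a double bond, and S6-O8 drops to a single bond. The one group that is changed stands on the methylene carbon attached to C4. In the pentafluorophenyl member it is a benzene ring bearing five fluorine atoms, and in the dimethoxymethyl member it is a carbon bearing one hydrogen and two methoxy groups. On both sides of each reaction the methylene carbon lies between this group and C4, so the group is bonded to no atom whose bonds change.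

The four numbers rest on the structures optimised in the gas phase; neither the kind of energy nor the level changes: each number is an electronic reaction energy at B3LYP-D3(BJ)/def2-SVP; lower means more negative or less positive, and a lower member is named only where the two differ by more than 1.0 kcal/mol; a reaction energy is, for both members, the difference between the separate, relaxed molecules of the two sides, left-hand side subtracted from right-hand side.

In the gas phase the pentafluorophenyl member shows a reaction energy of 13.6 kcal/mol, the dimethoxymethyl member one of 13.5 kcal/mol; the two differ by 0.1 kcal/mol: too close to call.

The pentafluorophenyl member has a reaction energy of 14.8 kcal/mol in a conductor-like polarizable continuum model of acetonitrile, the dimethoxymethyl member one of 13.6 kcal/mol; the difference comes to 1.2 kcal/mol, and the lower value belongs to the dimethoxymethyl member.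

The difference, the dimethoxymethyl member's reaction energy less the pentafluorophenyl member's, is itself a reaction energy: that of a formal exchange, the dimethoxymethyl member's reaction run forwards and the pentafluorophenyl member's run backwards.

The step from the gas phase to the conductor-like model of acetonitrile changes the reaction energy of the pentafluorophenyl member by +1.2 kcal/mol and that of the dimethoxymethyl member by +0.1 kcal/mol; the difference reads -0.1 kcal/mol in the gas phase and -1.2 kcal/mol in the conductor-like model of acetonitrile and so changes by 1.1 kcal/mol.

From 76 reactions of this class 80 pairs were formed and counted: the median shift of a reaction energy is 0.8 kcal/mol in size, the median change of a difference 0.9 kcal/mol; eight in ten differences change by 1.9 kcal/mol or less; a lower member is named in the gas phase in 46 pairs; in the conductor-like model of acetonitrile that member stays lower in 37, gives way in none, and the call is too close in 9; the pairs counted for the class include this pair.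

If a pair is a new one of this class, estimate the difference in the conductor-like model of acetonitrile by the one in the gas phase; eight times out of ten the two lie within 1.9 kcal/mol; the ranking is kept in 37 of 46 ranked pairs; for a single reaction energy the median shift, 0.8 kcal/mol, is not above the 0.9 kcal/mol by which a difference changes; the 1.9 kcal/mol reflects how the differences scatter, not how accurate the continuum model is.

Held against that rule, this pair's difference changes by 1.1 kcal/mol, within the rule's 1.9 kcal/mol; in the gas phase no lower member can be named, while in the conductor-like model of acetonitrile the dimethoxymethyl member lies lower.

How often such an estimate holds was counted on some computed cases of the class; for further cases it may hold less often.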